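Which bonds change when these two molecules meet, and how high is the barrier of the step? In `COC(=O)[c:1]1[n:10][n:4][cH:11][n:2][n:5]1`, a six-membered ring of four nitrogen atoms and two carbon atoms, C1 carries a methyl ester group and C11, across the ring from it, carries a hydrogen. The neighbours of C1 are N5 and N10; the neighbours of C11 are N2 and N4. In `c1cncc([C:6]#[CH:8])c1`, a terminal alkyne, C6 carries a pyridine ring, attached at the position meta to the ring nitrogen, and C8 carries a hydrogen. The whole step as drawn is `COC(=O)[c:1]1[n:10][n:4][cH:11][n:2][n:5]1.c1cncc([C:6]#[CH:8])c1>>COC(=O)[C@@:1]12[N:10]=[N:4][C@@H:11]([N:2]=[N:5]1)[CH:8]=[C:6]2c1cccnc1`. The step drawn here, read from left to right, is a Diels-Alder reaction of an azine with an alkyne. The ring supplies C1 and C11, and the alkyne supplies C6 and C8. Two bonds form: C1-C6 and C11-C8. The ester-bearing ring carbon thus pairs with the pyridine-bearing alkyne carbon, and the hydrogen-bearing ring carbon with the terminal alkyne carbon. In the ring, C1-N5, C1-N10, N2-C11 and N4-C11 each drop to a single bond, while N5-N2 and N10-N4 each rise to a double bond. C6-C8, a triple bond in the alkyne, becomes a double bond. The product is bicyclic: C1 and C11 are its bridgeheads, joined by three bridges of two atoms each, N10-N4, N5-N2 and C6-C8. C1 now bears the ester group, N5, N10 and C6, and C11 bears its hydrogen, N2, N4 and C8. Harmonic frequencies, geometries and energies all come from B3LYP-D3(BJ)/def2-SVP, gas phase; both barriers are heights above the separated molecules; throughout this class two molecules meet at the saddle point. Zero-point energy is what a molecule's vibrations keep at absolute zero; a barrier takes in its change from starting point to saddle point. The electronic barrier of this step, 6.5 kcal/mol, becomes 7.3 kcal/mol with zero-point energy: the correction amounts to +0.8 kcal/mol. In the 182 steps counted for this class the median correction is +1.1 kcal/mol, four in five from +0.8 kcal/mol to +1.5 kcal/mol; this step's correction lies at the lower end of that range. The electronic barrier of a further step, raised by 1.1 kcal/mol, estimates the barrier with zero-point energy; the margin, 0.4 kcal/mol, was enough for at least four in five counted steps. Here: 7.6 kcal/mol by the sum, 7.3 kcal/mol by the calculation: 0.3 kcal/mol apart, inside the margin. B3LYP-D3(BJ)/def2-SVP puts this step's electronic barrier too low: on the same geometries ωB97M-V/def2-TZVP gives 14.0 kcal/mol.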